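Start with the groups you can read off the drawing of this step: `O=c1o[cH:9][cH:7][cH:8][cH:5]1.CCOC(=O)/[CH:4]=[CH:1]/C>>CCOC(=O)[C@H:4]1[C@H:9]2OC(=O)[C@H:5]([CH:8]=[CH:7]2)[C@@H:1]1C`. The step drawn here, read from left to right, is a Diels-Alder reaction of a 2-pyrone with an alkene.

What is the ring? It has six atoms: one ring oxygen, one carbonyl carbon, and four carbons that each carry one hydrogen, in the chain C5, C8, C7, C9. Which groups stand next to the ends of that chain? C5 is bonded to the carbonyl carbon, and C9 is bonded to the ring oxygen. You can draw the ring with two carbon-carbon double bonds, C5-C8 and C7-C9, joined by the single bond C8-C7.

Now look at the alkene. Its two carbons are C4 and C1, and each carries one hydrogen. C4 bears the ethyl ester group, attached through the ester's carbonyl carbon. C1 bears a methyl group.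

Which atoms meet? The ends of the chain meet the two alkene carbons: C5 meets C1, and C9 meets C4. So C5-C1 forms and C9-C4 forms. What happens to the double bonds? C5-C8 drops to a single bond, C7-C9 drops to a single bond, and C1-C4 drops to a single bond, while C8-C7 rises to a double bond. No bond breaks.

And what is new in the product? You now have a six-membered carbon ring, C5, C8, C7, C9, C4, C1, and the ring oxygen and the carbonyl carbon form a bridge between C9 and C5, so the product is bicyclic. Each of the four carbons C1, C4, C5 and C9 is drawn as a stereocentre with one hydrogen.

B3LYP-D3(BJ)/def2-SVP, gas phase, for energies, geometries and harmonic frequencies alike; in this class two molecules meet at the saddle point, and both barriers count from the separated molecules. Vibrations keep half a quantum each even at absolute zero: the zero-point energy; its change on the way to the saddle point goes into the barrier. The barrier goes from 13.8 kcal/mol in electronic energy to 15.5 kcal/mol with zero-point energy: by +1.7 kcal/mol. Four in five of 34 counted reactions of the class show a correction from +1.3 kcal/mol to +1.7 kcal/mol, median +1.5 kcal/mol. Adding 1.5 kcal/mol to the electronic barrier of each of these reactions gave the one with zero-point energy to within 0.2 kcal/mol in at least four cases in five: the margin to keep. This reaction's own sum, 15.3 kcal/mol, misses the computed 15.5 kcal/mol by 0.2 kcal/mol: inside the margin.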